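`CC[C:6](C)=[N+:1]=[N-:2].C1COC(C[C:7]#[CH:8])O1`

The bonds to be made are C6-C7 and N2-C8, in the reaction `CC[C:6](C)=[N+:1]=[N-:2].C1COC(C[C:7]#[CH:8])O1>>CC[C@@:6]1(C)[N:1]=[N:2][CH:8]=[C:7]1CC1OCCO1`. The step drawn here, read from left to right, is a 1,3-dipolar cycloaddition of a diazo compound to an alkyne. The diazo compound `CC[C:6](C)=[N+:1]=[N-:2]` has C6 as its carbon end: C6 carries a methyl group and an ethyl group and is drawn with a double bond to N1, and N1 in turn is joined to the terminal N2. The drawing puts a formal positive charge on N1 and a formal negative charge on N2. The alkyne `C1COC(C[C:7]#[CH:8])O1` has a triple bond between C7 and C8. C8 is the terminal carbon and bears a hydrogen atom, while C7 bears a methylene group that leads to a five-membered ring with two oxygen atoms. In the drawn product `CC[C@@:6]1(C)[N:1]=[N:2][CH:8]=[C:7]1CC1OCCO1`, C6 is joined to N1 and C7, and N2 is joined to C8, so a new ring of five atoms closes: C6, N1, N2, C8 and C7. C6-N1 drops to a single bond. C7-C8, a triple bond on the left of the arrow, is a double bond on the right. C6 now carries four single bonds, and the formal charges are gone from the drawing.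

Energies and bond orders come next. Unless the sentence names something else, read every energy as electronic energy at B3LYP-D3(BJ)/def2-SVP in the gas phase and every barrier as measured from the complex of the two partners. Throughout, bond orders are Wiberg bond orders in the IAO basis and charges are IAO charges. Three matters are open: the place of the transition state, its height, and the extent of the bond change there.

Where on the path does the transition state stand? The transition state comes at 31% of the stretch of the path in which the bonds change. How high is that saddle point? The calculation finds a barrier that comes to 15.3 kcal/mol in electronic energy above the complex of the two partners at B3LYP-D3(BJ)/def2-SVP in the gas phase. Beside it stands a barrier that comes to 17.0 kcal/mol in electronic energy above the complex of the two partners at ωB97M-V/def2-TZVP//B3LYP-D3(BJ)/def2-SVP in the gas phase. How much of the change in bond order has been made at that point? At the transition state the two forming bonds stand, on average, at 25% of their change in bond order; under 40% counts as early and over 60% as late, so it is early; the per cent of the stretch measures something else, the place on the way. The path has a single stage.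

Attention now turns to C6 and C7 and to N2 and C8, the atoms of the two new bonds. Once 52% of the stretch of the path in which the bonds change lies behind, the electronic energy at B3LYP-D3(BJ)/def2-SVP in the gas phase has come to 8.3 kcal/mol above the complex of the two partners; C6-C7 measures 2.06 Å (bond order 0.56), N2-C8 measures 2.08 Å (0.53). The same four atoms, C6, C7, N2 and C8, come up again at the close of the stretch. Once 100% of that stretch lies behind, the energy has come to -43.3 kcal/mol; C6-C7 measures 1.57 Å (bond order 0.96), N2-C8 measures 1.54 Å (1.02). At 100% of that stretch the path is not yet at its end: the energy there lies 7.4 kcal/mol above the minimum at the product end of the path. The whole step has a -50.7 kcal/mol reaction energy in electronic energy between the minima at the two ends of the path at B3LYP-D3(BJ)/def2-SVP in the gas phase.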